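`C#[C:6][CH:8](C)[O:4][C:1](=O)NC`

C1-C6, C8-C6 and C1-O4 are the bonds to make and break in `C#[C:6][CH:8](C)[O:4][C:1](=O)NC>>C[CH:8]=[O:4].C#[C:6][C:1](=O)NC`. Sorted by what happens to the bonds, this step stands with steps that start from one molecule, from two public data sets, recomputed alike, in which likewise a carbon-carbon bond forms, a carbon-carbon bond breaks, a carbon-oxygen bond breaks and a carbon-oxygen single bond becomes a double bond. The class takes in which changing bonds share an atom and leaves out all else in a structure; in size the members go up to 10 non-hydrogen atoms.

What is the starting molecule? `C#[C:6][CH:8](C)[O:4][C:1](=O)NC` is a carbamate carrying an alkyne. O4 links the carbonyl carbon C1 to C8. C1 also bears the carbonyl oxygen and a nitrogen, and that nitrogen carries one hydrogen and one methyl group. C8 bears a hydrogen, a methyl group and the alkyne, which is attached through C6. The triple bond runs from C6 to a terminal carbon with its own hydrogen.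

What changes at the reacting atoms? C1-C6 forms, C8-C6 breaks, C1-O4 breaks, and C8-O4 rises to a double bond. At the saddle point C1, C6, C8 and O4 form a ring of four atoms.

What comes out? The one molecule gives two. In acetaldehyde, `C[CH:8]=[O:4]`, C8 now bears O4 as a carbonyl oxygen. In the alkynyl amide `C#[C:6][C:1](=O)NC`, C1 now bears the alkyne through C6 where O4 stood, and its carbonyl oxygen and nitrogen complete the amide group.

Gas phase, electronic energies, barriers from the minimum at the reactant end of the path; the geometries come from B3LYP-D3(BJ)/def2-SVP.

This step's barrier is 87.9 kcal/mol at B3LYP/def2-SVP and 85.5 kcal/mol at B3LYP-D3(BJ)/def2-SVP: it moves by -2.4 kcal/mol. That move has a median of -1.2 kcal/mol in its class (107 steps computed alike) and runs from -2.2 kcal/mol to -0.3 kcal/mol in eight of ten: this step lies under the lower end of that span. In eight of ten or more of these steps the class's median, added to the barrier at B3LYP/def2-SVP, gave the barrier at B3LYP-D3(BJ)/def2-SVP to within 1.0 kcal/mol: on a next step of the class computed alike allow for that much. For this step the sum of 87.9 kcal/mol and the median is 86.7 kcal/mol; the barrier at B3LYP-D3(BJ)/def2-SVP is 85.5 kcal/mol, 1.2 kcal/mol away, outside the allowance; without the median the distance is 2.4 kcal/mol. This step belongs to the 107 steps counted.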